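The bonds to be made and changed are read off `Fc1ccccc1/[CH:6]=[S+:8]/[O-:3].CS[CH:2]=[CH2:5]>>CS[C@H:2]1[C@H:6](c2ccccc2F)[S:8][O:3][CH2:5]1`: C6-C2 and O3-C5 form, and C6-S8 and C2-C5 each drop to a single bond. As drawn, from left to right, this step is a 1,3-dipolar cycloaddition of a sulfine (a thiocarbonyl oxide) to an alkene. The sulfine `Fc1ccccc1/[CH:6]=[S+:8]/[O-:3]` has its reacting atoms in a chain of three: C6 is double-bonded to S8, and S8 is singly bonded to O3. As drawn, S8 bears a formal positive charge and O3 a formal negative charge. C6 bears one hydrogen and an ortho-fluorophenyl group, the fluorine standing on the ring carbon next to the one joined to C6. The alkene `CS[CH:2]=[CH2:5]` is methyl vinyl sulfide. Its double bond joins C2 and C5. C2 bears one hydrogen and a methylthio group, and C5 is a terminal methylene end with two hydrogens. The carbon end of the sulfine, C6, meets C2, the alkene carbon that carries the sulfur substituent, and the oxygen end, O3, meets the methylene end, C5. The O3-S8 bond is drawn single on both sides of the arrow. The product `CS[C@H:2]1[C@H:6](c2ccccc2F)[S:8][O:3][CH2:5]1` contains a new saturated five-membered ring in which sulfur and oxygen are neighbours. S8 and O3 are formally neutral in it, C5 is a methylene carbon joined to O3, and C2 and C6 are drawn as stereocentres that keep the methylthio and aryl groups. The transition state is exo, and its reacting atoms form a ring of five atoms. Geometries from B3LYP-D3(BJ)/def2-SVP; on them electronic energies in the gas phase, barriers from the separated molecules. Between B3LYP-D3(BJ)/def2-SVP and B3LYP-D3(BJ)/def2-TZVP this step's barrier moves by +9.4 kcal/mol: from 10.9 kcal/mol to 20.3 kcal/mol. In its class, 423 steps computed alike, the same change comes to +9.3 kcal/mol in the median and to between +7.8 kcal/mol and +11.0 kcal/mol in eight of ten: this step lies inside that span. What to allow for on a next step of this class computed alike: 1.7 kcal/mol around the barrier at B3LYP-D3(BJ)/def2-SVP with the class's median added, as in eight of ten or more of these steps. For this step too the sum came within the allowance: 20.2 kcal/mol, 0.1 kcal/mol from its barrier at B3LYP-D3(BJ)/def2-TZVP.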